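`C[C@@H:5](c1cccc(C(F)(F)F)c1)[OH:9].FC[CH:8]=[O:7]`

Study notes on this step. As drawn, C5 carries four groups: a methyl group, an aryl ring, the hydroxyl oxygen O9 with its hydrogen H9, and the hydrogen H5. The ring bears a trifluoromethyl group meta to the ring carbon joined to C5. On the other partner, C8 is the aldehyde carbon: it holds one hydrogen, the double bond to O7 and a methylene group carrying fluorine. That puts the fluorine on the carbon next to C8.

The reaction as drawn: `C[C@@H:5](c1cccc(C(F)(F)F)c1)[OH:9].FC[CH:8]=[O:7]>>C[C:5](c1cccc(C(F)(F)F)c1)=[O:9].FC[CH2:8][OH:7]`.

The step drawn here, read from left to right, is an uncatalysed transfer of two hydrogens from an alcohol to a carbonyl group.

Reading the two sides against each other, H5 leaves C5 and ends on C8, while H9 leaves O9 and ends on O7. So H5-C8 and H9-O7 form, and H5-C5 and O9-H9 break. C5-O9 rises to a double bond and C8-O7 drops to a single bond.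

The forecaster reasoned that both hydrogens would move within one cyclic arrangement, so the path should run in one stage through one transition state with no intermediate. The forecaster thought that such a transfer would be costly with no metal to hold the two oxygens. C5 would have to lose a hydride while O9 was losing a proton, and the aldehyde would have to accept both at once. The forecaster expected a central transition state, with each hydrogen midway on its transfer. The forecaster reasoned that H9 would already sit near O7 in the complex, so the two bonds at H9 should change together.

Now the path, starting from the reactant end. Two conventions come before any number. Unless the sentence names something else, read every energy as electronic energy at B3LYP-D3(BJ)/def2-SVP in the gas phase and every barrier as measured from the complex of the two partners. Bond orders are Wiberg bond orders in the IAO basis.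

Atoms to watch along the way: H5 between C5 and C8, H9 between O9 and O7. 4% of the way along the stretch of the path in which the bonds change, the electronic energy at B3LYP-D3(BJ)/def2-SVP in the gas phase lies 11.7 kcal/mol above the complex of the two partners; H5-C8 measures 1.84 Å (bond order 0.07), H9-O7 measures 1.75 Å (0.08), H5-C5 measures 1.11 Å (0.85), O9-H9 measures 0.98 Å (0.79).

Where does the transition state lie? The transition state is reached at 53% of the stretch of the path in which the bonds change. At H5 and H9 again: 53% of the way along the stretch of the path in which the bonds change, the electronic energy at B3LYP-D3(BJ)/def2-SVP in the gas phase lies 26.3 kcal/mol above the complex of the two partners; H5-C8 measures 1.32 Å (bond order 0.48), H9-O7 measures 1.26 Å (0.37), H5-C5 measures 1.37 Å (0.43), O9-H9 measures 1.13 Å (0.50). The blind forecast that the transition state would be central holds: judged by how far the bond changes have come at the transition state, 46% on average (under 40% early, over 60% late), the transition state is central; the per cent of the stretch says where it lies on the way, which is another measure.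

For the climb itself the calculation gives a barrier of 32.2 kcal/mol at ωB97M-V/def2-TZVP//B3LYP-D3(BJ)/def2-SVP in the gas phase, in electronic energy, above the complex of the two partners, and beside it stands a barrier of 26.3 kcal/mol at B3LYP-D3(BJ)/def2-SVP in the gas phase, in electronic energy, above the complex of the two partners. The blind forecast of 35.0 kcal/mol for the barrier in electronic energy above the complex of the two partners at B3LYP-D3(BJ)/def2-SVP in the gas phase turned out 8.7 kcal/mol too high.

Do H5-C5 and O9-H9 change one after the other? Along the path H5-C5 and O9-H9 change together. At H9, the blind forecast that the two bonds would change together along the path is left without a verdict here. As for the shape of the path, the forecast that the path would run in one stage holds: the path has a single stage.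

The path goes on beyond the point at 53% of the stretch of the path in which the bonds change: the energy there is still 31.2 kcal/mol above the minimum at the product end of the path. The step carries a reaction energy of -4.9 kcal/mol at B3LYP-D3(BJ)/def2-SVP in the gas phase, in electronic energy, between the minima at the two ends of the path.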